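`C1CCC([C@H:3]2[CH:6]=[CH:4][CH2:8]2)C1`

C3 carries a cyclopentyl group and one hydrogen, and it is the one stereocentre of the reactant. C8, its neighbour in the small ring, is a methylene carbon with two hydrogens. C6 and C4, the two carbons of the drawn double bond, each carry one hydrogen. The cyclopentyl group is thus the single substituent on the reacting atoms, and it stands on C3, next to both C6 and C8. With its labels on the reacting atoms, the step runs `C1CCC([C@H:3]2[CH:6]=[CH:4][CH2:8]2)C1>>C1CCC(/[CH:3]=[CH:6]\[CH:4]=[CH2:8])C1`.

The step drawn here, read from left to right, is an electrocyclic ring opening of a cyclobutene.

Which atoms make up the ring that opens? The reactant holds a four-membered ring of carbon atoms, and going round it one meets C3, C6, C4 and C8. C3 is joined to C6 and to C8, C6 is joined to C4 by the double bond, and C4 is joined to C8. The five-membered ring of the cyclopentyl group stands outside this ring, hanging from C3 by a single bond, and none of its bonds is among those that change.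

Which bonds change? C3-C8 breaks, and this is the one bond lost. No bond forms between atoms that were apart in the reactant. C3-C6 rises to a double bond. C4-C8 rises to a double bond. C6-C4 drops to a single bond.

What comes out? The four reacting carbons now stand in an open chain, in the order C3, C6, C4, C8, with a double bond at each end of the chain and a single bond in the middle: a conjugated diene. C8 has become the methylene end of that chain. The cyclopentyl group stays on C3, which is now a carbon of a double bond, and the stereocentre of the reactant is gone. As drawn, the cyclopentyl group and C4 stand cis across C3-C6. Reactant and product are isomers, with the same nine carbons.

How far has the breaking bond C3-C8 come at the saddle point, and where does this step stand among its like? A path was followed from the saddle point down to both ends, to the reactant and to the product.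

A bond's progress is the share made of its change in Wiberg bond order from end to end of the path; the energies, electronic, in the gas phase, at B3LYP-D3(BJ)/def2-SVP, count from the minimum at the reactant end of the path. 37.4 kcal/mol up to the saddle point, -9.4 kcal/mol from end to end of the path. The saddle point in numbers: C3-C8 2.19 Å (bond order 0.59). At the saddle point the breaking bond has come 44% of its way; its class, 210 steps computed alike, has a median of 45%, with eight of ten from 41% to 49%: this step lies inside that span. Up to a reaction energy of -9.5 kcal/mol, their median, these steps make up the more downhill half, with saddle points at a median of 46%; the other half at 43%: 3 points apart, the more downhill half the further along, but step by step no tie bears it out (a correlation of +0.08 between reaction energy and progress): in this class the two halves do not part clearly; this step is of the less downhill half. Its class beside two others computed alike, in the order of their median reaction energies; each gives that median and the median of how far the bonds have come at the saddle points: 46 steps of the kind a 1,3-dipolar cycloaddition of a nitrile ylide to an alkyne: -91.5 kcal/mol, 16%; 43 steps of the kind a 4 pi electrocyclic ring closure of a pentadienyl cation: -19.5 kcal/mol, 29%; this step's own class, 210 steps: -9.5 kcal/mol, 45%. A next step of this step's class has 4 points to allow for around the class's median: eight of ten or more of its steps keep within that.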